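In `C[C:3](C)=[N+:7]=[N-:8]`, C3 carries two methyl groups and is bound to N7, with N8 at the end of the chain. In `Brc1ccc(C[C:6]#[CH:4])cc1`, C4 is the alkyne end that bears hydrogen, while C6 carries a methylene group linked to a benzene ring with bromine at its para position. The product as drawn is `C[C:3]1(C)[N:7]=[N:8][CH:4]=[C:6]1Cc1ccc(Br)cc1`.

As drawn, from left to right, this step is a 1,3-dipolar cycloaddition of a diazo compound to an alkyne.

Reading the two sides against each other, C3-C6 forms and N8-C4 forms, so a ring of five atoms closes, with both methyl groups on C3 and the methylene substituent on C6. C3-N7 drops to a single bond, and the triple bond C6-C4 is drawn as a double bond in the product. At the saddle point, the reacting atoms form a ring of five atoms. The saddle point and the minima on both sides were optimised at B3LYP-D3(BJ)/def2-SVP, and every other level named below is a single point on those structures.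

How high is the barrier at each level, and how far apart do the numbers lie? Throughout, energies refer to the setting, unless another is named: electronic energy, B3LYP-D3(BJ)/def2-SVP, the gas phase, with a barrier measured from the separated molecules. The geometry's own level provides the reference, a barrier of 9.5 kcal/mol above the separated molecules, in electronic energy at B3LYP-D3(BJ)/def2-SVP in the gas phase. The first single point gives a barrier of 17.8 kcal/mol above the separated molecules, in electronic energy at B3LYP/6-31G(d)//B3LYP-D3(BJ)/def2-SVP in the gas phase. A second single point yields a barrier of 12.2 kcal/mol above the separated molecules, in electronic energy at ωB97X-D/def2-SVP//B3LYP-D3(BJ)/def2-SVP in the gas phase. The remaining one returns a barrier of 14.7 kcal/mol above the separated molecules, in electronic energy at ωB97X-D/def2-TZVP//B3LYP-D3(BJ)/def2-SVP in the gas phase.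

What separates the two ends of the step? The geometry's own level gives a reaction energy that comes to -57.6 kcal/mol between the separate, relaxed molecules of the two sides, in electronic energy at B3LYP-D3(BJ)/def2-SVP in the gas phase. From the first single point comes a reaction energy that comes to -51.7 kcal/mol between the separate, relaxed molecules of the two sides, in electronic energy at B3LYP/6-31G(d)//B3LYP-D3(BJ)/def2-SVP in the gas phase. The second supplies a reaction energy that comes to -63.9 kcal/mol between the separate, relaxed molecules of the two sides, in electronic energy at ωB97X-D/def2-SVP//B3LYP-D3(BJ)/def2-SVP in the gas phase. The third provides a reaction energy that comes to -59.2 kcal/mol between the separate, relaxed molecules of the two sides, in electronic energy at ωB97X-D/def2-TZVP//B3LYP-D3(BJ)/def2-SVP in the gas phase.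

Now each barrier can be set against the reference, level by level. For the first pair, from B3LYP-D3(BJ)/def2-SVP to B3LYP/6-31G(d)//B3LYP-D3(BJ)/def2-SVP the barrier, counted from the separated molecules, rises by 8.3 kcal/mol; both barriers are in electronic energy in the gas phase. For the second pair, from B3LYP-D3(BJ)/def2-SVP to ωB97X-D/def2-SVP//B3LYP-D3(BJ)/def2-SVP the barrier, counted from the separated molecules, rises by 2.7 kcal/mol; both barriers are in electronic energy in the gas phase. For the third pair, from B3LYP-D3(BJ)/def2-SVP to ωB97X-D/def2-TZVP//B3LYP-D3(BJ)/def2-SVP the barrier, counted from the separated molecules, rises by 5.2 kcal/mol; both barriers are in electronic energy in the gas phase.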